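`C/[N:6]=[CH:1]/[CH:7]=[CH:4]\[O:8][C:9](=O)c1ccco1`

A: Look at the drawing. N6 carries a methyl group and a double bond to C1. C1 is joined to C7, C7 has a double bond to C4, and C4 holds O8. O8 in turn carries C9, a carbonyl carbon that bears a furan ring.

B: So N6 and O8 are the two ends of one chain, and C9 sits on O8. What is the step?

A: As drawn, it is `C/[N:6]=[CH:1]/[CH:7]=[CH:4]\[O:8][C:9](=O)c1ccco1>>C[N:6](/[CH:1]=[CH:7]\[CH:4]=[O:8])[C:9](=O)c1ccco1`.

A: The step drawn here, read from left to right, is a 1,5-shift of an acyl group from oxygen to nitrogen.

B: Which bonds must change?

A: N6-C9 forms and O8-C9 breaks. Along the chain, N6-C1 drops to a single bond, C1-C7 rises to a double bond, C7-C4 drops to a single bond and C4-O8 rises to a double bond.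

B: What would one expect from the structures alone?

A: The forecaster reasoned that the lone pair on N6 would be nucleophilic and already directed at C9. It reasoned that N6 would bond to C9 first. It expected O8-C9 to lengthen only once that new bond was largely established. The forecaster pictured an addition followed by an elimination, so it expected two stages through one saddle point. It expected a central transition state because both bonds would be partly developed there.

B: And the height of the climb?

A: The forecaster argued that the gas phase would offer nothing to stabilise the charge separation. It expected the cyclic arrangement and the strong pull towards the product to work the other way. It guessed a barrier from that balance.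

B: Then to the calculation. What are its terms?

A: Energies are given in electronic energy at B3LYP-D3(BJ)/def2-SVP in the gas phase, unless something else is named, and a barrier is counted from the minimum at the reactant end of the path. Bond orders are Wiberg bond orders in the IAO basis.

B: Where do N6-C9 and O8-C9 stand at the opening point of the stretch?

A: At 1% of the stretch of the path in which the bonds change the electronic energy at B3LYP-D3(BJ)/def2-SVP in the gas phase is 2.6 kcal/mol above the minimum at the reactant end of the path, with N6-C9 at 2.39 Å (bond order 0.08), O8-C9 at 1.39 Å (0.93).

B: Where does the transition state lie?

A: The transition state comes at 35% of the stretch of the path in which the bonds change.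

B: And its position by the bonds?

A: The blind forecast that the transition state would be central does not hold: judged by how far the bond changes have come at the transition state, 35% on average (under 40% early, over 60% late), the transition state is early; the per cent of the stretch says where it lies on the way, which is another measure.

B: What of N6-C9 and O8-C9 at that saddle point?

A: At the transition state, N6-C9 is further along than O8-C9. As to the sequence along the path, the blind forecast that N6-C9 would change before O8-C9 along the path stays open: the calculation does not settle it.

B: And the shape of the path?

A: The forecast that the path would run in two stages does not hold: along the path the bonds change in one stage.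

B: How high is the barrier?

A: The calculation gives a 9.1 kcal/mol barrier in electronic energy above the minimum at the reactant end of the path at ωB97M-V/def2-TZVP//B3LYP-D3(BJ)/def2-SVP in the gas phase. Beside it stands a 7.9 kcal/mol barrier in electronic energy above the minimum at the reactant end of the path at B3LYP-D3(BJ)/def2-SVP in the gas phase. The blind forecast of 24.0 kcal/mol for the barrier in electronic energy above the minimum at the reactant end of the path at B3LYP-D3(BJ)/def2-SVP in the gas phase lies 16.1 kcal/mol over the calculated value.

B: And N6-C9 and O8-C9 on the far side of the saddle point?

A: At 74% of the stretch of the path in which the bonds change the electronic energy at B3LYP-D3(BJ)/def2-SVP in the gas phase is 2.7 kcal/mol below the minimum at the reactant end of the path, with N6-C9 at 1.47 Å (bond order 0.90), O8-C9 at 2.23 Å (0.11). The point at 74% of that stretch is not the path's end: its energy stands 5.1 kcal/mol above the minimum at the product end of the path. The step has a reaction energy in electronic energy between the minima at the two ends of the path at B3LYP-D3(BJ)/def2-SVP in the gas phase that comes to -7.8 kcal/mol.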